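`Cl[C:5]#[N+:6][N-:4]c1ccccc1.COC(OC)[C:8]#[CH:1]>>COC(OC)[c:8]1[c:5](Cl)[n:6][n:4](-c2ccccc2)[cH:1]1`

`Cl[C:5]#[N+:6][N-:4]c1ccccc1.Fc1cccc([C:8]#[CH:1])c1>>Fc1cccc(-[c:8]2[c:5](Cl)[n:6][n:4](-c3ccccc3)[cH:1]2)c1`

The pair shown is made of two reactions of a single class: from left to right as drawn, a 1,3-dipolar cycloaddition of a nitrile imine to an alkyne each time.

The dimethoxymethyl member and the 3-fluorophenyl member differ in a single group, the one on C8: a carbon bearing two methoxy groups in the dimethoxymethyl member, a fluorine-bearing benzene ring in the 3-fluorophenyl member. On the left-hand side of each reaction stand two molecules. One is common to both members: a chain of C5, N6 and N4, with chlorine on C5, a phenyl ring on N4, a triple bond between C5 and N6, a formal positive charge on N6 and a formal negative charge on N4. The other is a terminal alkyne, with a triple bond between C8 and C1 and a hydrogen on C1. The right-hand side of each reaction holds one molecule, a five-membered ring of C1, N4, N6, C5 and C8, and it carries neither formal charge. Two bonds are new on that side, C5-C8 and N4-C1. C5-N6 drops to a double bond, and C8-C1 drops to a double bond. The changed group stands on C8 on both sides, an alkyne carbon on the left-hand side and a ring carbon on the right-hand side. C8 is an atom whose bonds change, so each group sits on such an atom. The fluorine of the 3-fluorophenyl member is further off, meta to the ring carbon bonded to C8; the two oxygens of the dimethoxymethyl member are further off as well, on the carbon bonded to C8.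

The level B3LYP-D3(BJ)/def2-SVP and electronic energy are common to the four reaction energies; one definition serves both members: right-hand side less left-hand side, taken between the separate, relaxed molecules of the two sides; structures are not part of the comparison: reactants and products are the gas-phase ones in both media; reaction energies are ranked with their signs, the more negative being the lower, and not ranked at 1.0 kcal/mol or less apart.

For the reaction energy in the gas phase the calculation returns -116.1 kcal/mol for the dimethoxymethyl member and -113.1 kcal/mol for the 3-fluorophenyl member; the dimethoxymethyl member's reaction energy is the lower of the two, by 3.0 kcal/mol.

In a conductor-like polarizable continuum model of toluene, -115.3 kcal/mol is computed as the reaction energy of the dimethoxymethyl member, -112.6 kcal/mol as that of the 3-fluorophenyl member; the dimethoxymethyl member's reaction energy is the lower of the two, by 2.7 kcal/mol.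

The 3-fluorophenyl member's reaction energy less the dimethoxymethyl member's equals the energy of an exchange on paper, in which the 3-fluorophenyl member's reaction runs forwards and the dimethoxymethyl member's backwards.

Between the gas phase and the conductor-like model of toluene the shifts in reaction energy are +0.8 kcal/mol for the dimethoxymethyl member, +0.5 kcal/mol for the 3-fluorophenyl member; the difference between the two changes by 0.3 kcal/mol, from +3.0 kcal/mol to +2.7 kcal/mol.

The count for this class covers 114 pairs built from 136 reactions: signs aside, the median is 0.8 kcal/mol for a reaction energy's shift and 0.3 kcal/mol for a difference's change, and 0.7 kcal/mol bounds the change in eight pairs out of ten; ranking is possible in the gas phase for 87 pairs: in the conductor-like model of toluene the ranking comes out the same in 83, opposite in none, too close to call in 4; this pair was itself counted.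

If the pair is a new one of this class, take the difference in the conductor-like model of toluene to be its value in the gas phase: within 0.7 kcal/mol of that value eight times out of ten; the ranking is kept in 83 of 87 ranked pairs; one reaction energy alone shifts by 0.8 kcal/mol in the median, at least double the 0.3 kcal/mol of a difference; the 0.7 kcal/mol reflects how the differences scatter, not how accurate the continuum model is.

This pair: a change of 0.3 kcal/mol in the difference, within the 0.7 kcal/mol that covers eight pairs in ten; the ranking is the same both times: the dimethoxymethyl member lies lower in the gas phase and in the conductor-like model of toluene.

How often such an estimate holds was counted on some computed cases of the class; for further cases it may hold less often.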